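`C/C=[CH:8]\[N+:7](=C\N)[O-:3]`

Nitrogen N7 carries three groups in the reactant: the oxygen O3, the alkenyl carbon C8, and a carbon joined to it by a double bond that also bears an amino group: `C/C=[CH:8]\[N+:7](=C\N)[O-:3]>>C/C=[CH:8]\[O:3]/[N:7]=C\N`. A class here gathers steps in which the same bonds change; in this step a carbon-oxygen bond forms and a carbon-nitrogen bond breaks; its fellow members are steps that start from one molecule, from a public data set, recomputed here. In the steps of one class the same bonds change and the same ones share an atom; the members have at most 10 non-hydrogen atoms. The reactant is an open-chain nitrone. N7 bears a formal positive charge, and O3, bonded to N7 alone, bears a formal negative charge. C8 bears one hydrogen and stands at one end of a carbon-carbon double bond; the other end of that double bond holds a methyl group, cis to N7 as drawn. The carbon double-bonded to N7 likewise bears one hydrogen, and its amino group is unsubstituted. O3 and C8 are both bonded to N7, so the new bond joins two neighbours of one atom. C8-O3 forms and C8-N7 breaks, and C8 is the atom common to both changes. The product is a neutral molecule with the alkenyl group on oxygen: C8 now bears O3 in place of N7, O3 bears C8 and N7, and N7 bears O3 and its double-bonded carbon.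
Both barriers are electronic energies in the gas phase, counted from the minimum at the reactant end of the path, on geometries from B3LYP-D3(BJ)/def2-SVP. +0.1 kcal/mol: by so much this step's barrier moves from M06-2X/def2-TZVP, 50.9 kcal/mol, to ωB97M-V/def2-TZVP, 51.0 kcal/mol. Of its class 145 steps are computed alike: for them that move has a median of -2.1 kcal/mol, and eight of ten lie between -3.2 kcal/mol and +0.1 kcal/mol: this step lies at the upper edge of that span. Here the allowance outweighs the class's median move, -2.1 kcal/mol; take the barrier at M06-2X/def2-TZVP of a next step computed alike and add the median of its class; the barrier at ωB97M-V/def2-TZVP should lie within 2.2 kcal/mol of that: in the class itself that held for eight of ten or more of the steps. If nothing is added, this step's barrier at M06-2X/def2-TZVP is 0.1 kcal/mol off the one at ωB97M-V/def2-TZVP; with the median added the sum reads 48.8 kcal/mol and misses by 2.2 kcal/mol: within the allowance; for this one step adding the median widens the miss. The 145 steps counted include this step.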